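`C[NH:3][NH:2][C:6](C)(O)[CH3:7]`

Start with the groups you can read off the drawing: a methyl group on N3, and a hydroxyl group and two methyl groups on C6, in `C[NH:3][NH:2][C:6](C)(O)[CH3:7]>>C/[N:3]=[NH+:2]\[C-:6](C)O.[CH4:7]`. What changes in this step is this: a carbon-hydrogen bond forms, a carbon-carbon bond breaks, a hydrogen-nitrogen bond breaks and a nitrogen-nitrogen single bond becomes a double bond; the class of this step holds steps that start from one molecule, taken from a public data set and computed anew, that share one pattern of such changes with it. The class takes in which changing bonds share an atom and leaves out all else in a structure; in size the members go up to 10 non-hydrogen atoms.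

What is the reactant? It is one open-chain molecule, `C[NH:3][NH:2][C:6](C)([CH3:7])O`, with N3 and N2 joined by a single bond. N3 carries H3 as its one hydrogen, and N2 carries a hydrogen of its own. C6 has four non-hydrogen neighbours: N2, the oxygen of the hydroxyl group, the carbon of one methyl group and C7, the carbon of the other. Which bonds change? The C6-C7 bond breaks, the N3-H3 bond breaks, and the new C7-H3 bond forms. Where does H3 end up? It ends up on C7, the carbon of the methyl group that parts from C6, and that gives methane, `C`. What is the other product? It is `C/[N:3]=[NH+:2]\[C-:6](C)O`, and what is new in it is the nitrogen-nitrogen double bond. N2 now bears a formal positive charge, and C6, with three non-hydrogen neighbours, bears a formal negative charge.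

On geometries from B3LYP-D3(BJ)/def2-SVP throughout: electronic energies in the gas phase, with barriers from the minimum at the reactant end of the path. This step's barrier is 64.7 kcal/mol at B3LYP/def2-SVP and 64.6 kcal/mol at B3LYP-D3(BJ)/def2-SVP: it moves by -0.1 kcal/mol. For that change the class's median is -0.4 kcal/mol over 57 steps computed alike; eight of ten lie between -0.9 kcal/mol and +0.3 kcal/mol; this step lies inside that span. A small median move, -0.4 kcal/mol: the allowance is what to mind; for a next step of this class computed alike, add the class's median to its barrier at B3LYP/def2-SVP and allow 0.7 kcal/mol either way for the barrier at B3LYP-D3(BJ)/def2-SVP: of the steps counted, eight of ten or more bear that out. 0.1 kcal/mol is this step's miss with nothing added, 0.3 kcal/mol its miss with the median added (64.7 kcal/mol gives 64.3 kcal/mol, against 64.6 kcal/mol at B3LYP-D3(BJ)/def2-SVP); the second is within the allowance; on this step the median added makes the miss larger, not smaller. This step is one of the 57 steps counted. B3LYP-D3(BJ)/def2-SVP puts this step's barrier too low: on the same geometries ωB97M-V/def2-TZVP gives 72.6 kcal/mol.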